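In `N[O:5][C:3](N)=O.N=[C:2]=[O:1]>>[H]/N=[C:2](/[O:1][C:3](N)=O)[O:5]N`, an amino group sits on O5 and another on C3, which also carries a carbonyl oxygen, while C2 of the partner molecule bears an imino group and is doubly bonded to O1. The bonds that change in this step: two carbon-oxygen bonds form, a carbon-oxygen bond breaks and a carbon-oxygen double bond becomes a single bond; the members of its class, steps that start from two molecules, drawn from a public data set and recomputed here, share this pattern. The sorting looks at the changing bonds and at which of them share an atom, at nothing beyond in the molecules; the members hold up to 10 non-hydrogen atoms. One reactant is the carbamic ester of hydroxylamine, in which O5 joins the carbamoyl carbon C3 to an amino nitrogen. The partner is isocyanic acid, with C2 between its imino nitrogen and O1. Both molecules are neutral as drawn, and no atom in them carries a formal charge. The C3-O5 bond breaks and the O5-C2 bond forms, which hands the oxygen with its amino group from C3 to C2. The carbamoyl group passes to O1 through a new C3-O1 bond, and C2-O1 drops to a single bond. At the saddle point the reacting atoms O5, C2, O1 and C3 form a ring of four atoms. The two molecules end up as one product, in which C2 bears the imino group and two single bonds to oxygen: one to O5, which holds the amino group, and one to O1, which now holds the carbamoyl group. Both barriers are electronic energies in the gas phase, counted from the separated molecules, on geometries from B3LYP-D3(BJ)/def2-SVP. -2.4 kcal/mol: by so much this step's barrier moves from M06-2X/def2-TZVP, 49.9 kcal/mol, to ωB97M-V/def2-TZVP, 47.5 kcal/mol. In its class, 102 steps computed alike, the same change comes to -2.1 kcal/mol in the median and to between -3.4 kcal/mol and -1.1 kcal/mol in eight of ten: this step lies inside that span. Add the class's median to a barrier at M06-2X/def2-TZVP: in eight of ten or more of these steps the sum lay within 1.3 kcal/mol of the barrier at ωB97M-V/def2-TZVP; on a next step of the class allow for as much. 2.4 kcal/mol is this step's miss with nothing added, 0.3 kcal/mol its miss with the median added (49.9 kcal/mol gives 47.8 kcal/mol, against 47.5 kcal/mol at ωB97M-V/def2-TZVP); the second is within the allowance. This step is one of the 102 steps counted.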